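What could the forecaster see, and what not? The forecaster could see the structures and the bonds that change; it could see no number from any calculation. The reaction as drawn is `c1(c2c(c(cc1)Br)ccc[n:9]2)CNCC1(CC1)S(=O)(=O)C.[CH2:5](C(=O)NC)[Cl:8]>>c1ccc2c([n+:9]1[CH2:5]C(=O)NC)c(ccc2Br)CNCC1(S(=O)(=O)C)CC1.[Cl-:8]`. In the substrate, N9 is the ring nitrogen. In the chloroacetamide, C5 is the methylene carbon, bonded to Cl8 and to the carbonyl carbon. N9-C5 forms and C5-Cl8 breaks. The step is a halide displacement at carbon by the ring nitrogen of a pyridine-type ring.

What has to be known about this step? The height of its barrier comes to mind at once, and then the two changing distances at the saddle point. The forecaster reasoned that two neutral partners would become a cation and an anion. It reasoned that only the molecule itself could stabilise that growing separation of charge, and that this should push the barrier up. The forecaster expected the neighbouring amide carbonyl to make C5 more electrophilic and so to pull the barrier down. The forecaster judged the quinoline nitrogen to be a modest nucleophile, slightly weakened by the bromine. The forecaster weighed these opposing effects and concluded with one figure for the barrier. For the geometry, the forecaster expected C5-Cl8 to be stretched well beyond its normal length, and N9-C5 should remain longer than its final length.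

Each of these claims needs a number before it can be trusted, and any number needs a stated origin. The neural network potential OrbMol v2 provided the structures and energies. The scale is gas-phase electronic energy, from the complex of both partners, unless noted.

How high is the climb? For this step the calculation returns a barrier of 42.7 kcal/mol. The blind guess of 27.0 kcal/mol for the barrier turned out 15.7 kcal/mol too low. The path started from one initial conformer.

What do the two changing bonds look like at the transition state? The charges and the Wiberg bond orders are from GFN2-xTB. Take the bond to the ring nitrogen, and begin with its reference value. The product has N9-C5 measuring 1.48 Å at the end of the path. The optimised saddle point shows an N9-C5 separation of 1.92 Å at the saddle. The guess of 2.00 Å for N9-C5 turned out 0.08 Å too long. The same picture carries a bond order of 0.46 for N9-C5.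

Where does the charge stand in that picture? The substrate has given up charge at the transition state, and the chloroacetamide has taken up charge at the saddle point.

That leaves the bond to chlorine, and again a reference value is needed. The reactant side has C5-Cl8 of length 1.79 Å in the path's first minimum. The saddle point carries a bond order of 0.40 for C5-Cl8 in the transition state, and its geometry has C5-Cl8 at 2.42 Å at the transition state. The forecast of 2.40 Å for C5-Cl8 ended up 0.02 Å too short. The potential stands in for ωB97M-V in def2-TZVPD.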